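What sits on the reacting atoms? In `CCO[C@H:1]([CH:8]=[CH2:7])[O:6][C:2](N(C)C)=[CH2:3]` the carbon C1 carries an ethoxy group, the vinyl group made of C8 and C7, and the oxygen O6. That oxygen leads on to C2, which bears a dimethylamino group and is doubly bonded to the methylene carbon C3.

Which bonds must change to reach `CCO/[CH:1]=[CH:8]\[CH2:7][CH2:3][C:2](N(C)C)=[O:6]`? C3-C7 forms and O6-C1 breaks. C2-O6 rises to a double bond, and so does C1-C8. C3-C2 drops to a single bond, as does C8-C7. The six reacting atoms close a ring at the transition state, and its shape is a chair.

How high would one put the climb from the structures alone? The forecaster reasoned that the dimethylamino group on C2 feeds electrons toward the carbonyl group in the making. It reasoned that this makes the vinyl partner rich in electrons. The ethoxy group on C1 was expected to steady the positive character that C1 would acquire as its bond to O6 stretches. With a donor at each end, the forecaster expected a barrier beneath that of the unsubstituted parent.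

How would the two sides compare in energy? The forecaster argued that an amide carbonyl is a strong gain. It thought that the new carbon-carbon single bond is stronger than the carbon-oxygen single bond given up. The cis enol ether was expected to cost only slightly, so the step should release energy.

Now an energy is needed, and with it a convention: barriers are counted from the reactant at its lowest located minimum; unless something else is named they are given in electronic energy, in the gas phase, at ωB97M-V/def2-TZVP//B3LYP-D3(BJ)/def2-SVP. For the saddle point the calculation finds a 25.6 kcal/mol barrier in electronic energy above the reactant at its lowest located minimum at ωB97M-V/def2-TZVP//B3LYP-D3(BJ)/def2-SVP in the gas phase. On the height of the climb, the blind forecast of 21.0 kcal/mol for the barrier in electronic energy above the reactant at its lowest located minimum at ωB97M-V/def2-TZVP//B3LYP-D3(BJ)/def2-SVP in the gas phase was 4.6 kcal/mol too low. The product side comes out with a reaction energy of -30.3 kcal/mol in electronic energy between the separate, relaxed molecules of the two sides at ωB97M-V/def2-TZVP//B3LYP-D3(BJ)/def2-SVP in the gas phase. The blind forecast of -22.0 kcal/mol for the reaction energy in electronic energy between the separate, relaxed molecules of the two sides at ωB97M-V/def2-TZVP//B3LYP-D3(BJ)/def2-SVP in the gas phase was 8.3 kcal/mol too high.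

What becomes of the same saddle point in other kinds of energy? With the zero-point term, going from electronic energy to electronic energy with zero-point energy at B3LYP-D3(BJ)/def2-SVP in the gas phase moves the barrier, counted from the reactant at its lowest located minimum, by 0.7 kcal/mol, which counts as about the same. One kind further, going from electronic energy to enthalpy at B3LYP-D3(BJ)/def2-SVP in the gas phase lowers the barrier, counted from the reactant at its lowest located minimum, by 1.3 kcal/mol. Then comes the harmonic free energy: going from electronic energy to free energy (harmonic, 1 atm) at B3LYP-D3(BJ)/def2-SVP in the gas phase raises the barrier, counted from the reactant at its lowest located minimum, by 1.1 kcal/mol.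

Which standard state belongs to a free energy? For dissolved species the standard state is a fixed concentration of one mole per litre in place of a fixed gas pressure. For this step, going from electronic energy to free energy (harmonic, 1 M) at B3LYP-D3(BJ)/def2-SVP in the gas phase raises the barrier, counted from the reactant at its lowest located minimum, by 1.1 kcal/mol.

How are the low modes treated? Handled after Grimme, the saddle point stands as a 25.9 kcal/mol barrier in free energy (low modes after Grimme, 1 atm) above the reactant at its lowest located minimum at ωB97M-V/def2-TZVP//B3LYP-D3(BJ)/def2-SVP in the gas phase.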